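In `COc1ccccc1[B@@H-:7](C)[N+:1](C)=[CH2:2]>>COc1ccccc1[B:7](C)[N:1](C)[CH3:2]`, the boron atom B7 carries the hydrogen H7, a methyl group, an aryl ring and N1, while N1 carries a methyl group and the methylene end C2. As drawn, from left to right, this step is a hydride shift from boron to carbon in the Lewis adduct of a borane and an imine. The step starts from the Lewis adduct of the borane and the imine, and the B-N bond stays; the saddle point and the path are computed here for that adduct alone, in the gas phase. The aryl ring is a benzene ring with a methoxy group on the carbon next to the one bound to B7, which places the methoxy oxygen three bonds from boron. B7 has four neighbours and the formal negative charge. N1 has three neighbours, one of them C2 through a double bond, and the formal positive charge. C2 bears two hydrogens. The chain of atoms runs H7, B7, N1, C2, so the hydrogen passes from one end of this four-atom chain to the other. B7-H7 breaks, H7-C2 forms, and C2-N1 drops to a single bond. In the product, C2 is a second methyl group on N1, and B7, now with three neighbours, is formally neutral, as is N1. Geometries from B3LYP-D3(BJ)/def2-SVP; on them electronic energies in the gas phase, barriers from the reactant at its lowest located minimum. The barrier of this step: 30.1 kcal/mol at B3LYP/def2-SVP; 29.6 kcal/mol at B3LYP-D3(BJ)/def2-SVP; the move, -0.5 kcal/mol. In its class 108 steps are computed alike, median move 0.0 kcal/mol; the middle eight tenths reach from -0.5 kcal/mol to +0.6 kcal/mol: this step lies at the lower edge of that span. The class's median move, 0.0 kcal/mol, is slight, and the allowance is what counts; take what B3LYP/def2-SVP gives for the barrier of a next step computed alike, add the class's median, and the result estimates the B3LYP-D3(BJ)/def2-SVP barrier within an allowance of 0.6 kcal/mol: it held in eight of ten or more of these steps. Two distances for this step: 0.5 kcal/mol between its barriers at B3LYP/def2-SVP and at B3LYP-D3(BJ)/def2-SVP as they stand, 0.5 kcal/mol once the median is added (30.1 kcal/mol): the latter is within the allowance. This step is one of the 108 steps counted.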